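What is the barrier of the step `C[O:2][C:6](N)(N)[CH2:4][CH:3](C)C>>C[O:2][CH2:4][C:6](N)(N)[CH:3](C)C` in two calculations on one set of geometries, where does it stand among its class, and what is to be allowed for on a next step of that class? In `C[O:2][C:6](N)(N)[CH2:4][CH:3](C)C` the saturated carbon C6 bears two amino groups and the methoxy oxygen O2, and its fourth neighbour is the methylene carbon C4; next to C4 stands C3, a carbon with two methyl groups and one hydrogen. Sorted by what happens to the bonds, this step stands with steps that start from one molecule, from two public data sets, recomputed alike, in which likewise a carbon-carbon bond forms, a carbon-oxygen bond forms, a carbon-carbon bond breaks and a carbon-oxygen bond breaks. In the steps of one class the same bonds change and the same ones share an atom; the members have at most 10 non-hydrogen atoms. The reactant is a neutral open chain with no ring and no multiple bond. C6 and C3 stand one atom apart, with C4 between them, and C4 and O2 stand one atom apart, with C6 between them. Four bonds change, all of them among the atoms C6, C4, C3 and O2. C6-O2 breaks, and C3-C4 breaks. C6-C3 forms, and C4-O2 forms. At the saddle point these reacting atoms form a ring of four atoms. The new bonds in `C[O:2][CH2:4][C:6](N)(N)[CH:3](C)C` put the methoxy group on C4 and the carbon C3, with its two methyl groups, on C6. Barriers from the minimum at the reactant end of the path, in electronic energy, in the gas phase, on geometries optimised at B3LYP-D3(BJ)/def2-SVP. At M06-2X/def2-TZVP this step's barrier is 90.2 kcal/mol, at ωB97M-V/def2-TZVP 90.1 kcal/mol: a move by -0.1 kcal/mol. That move has a median of -1.0 kcal/mol in its class (95 steps computed alike) and runs from -2.8 kcal/mol to -0.1 kcal/mol in eight of ten: this step lies at the upper edge of that span. A median move of -1.0 kcal/mol is less than the scatter around it: the allowance counts for more than the median; the barrier at ωB97M-V/def2-TZVP of a next step computed alike is estimated by its barrier at M06-2X/def2-TZVP with the class's median added, give or take 1.8 kcal/mol: in the class itself that held for eight of ten or more of the steps. Left as it stands, this step's 90.2 kcal/mol at M06-2X/def2-TZVP lies 0.1 kcal/mol from its barrier at ωB97M-V/def2-TZVP; adding the median gives 89.2 kcal/mol and leaves 0.9 kcal/mol: within the allowance; for this one step adding the median widens the miss. This step is itself among the 95 steps counted.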